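Reading the drawing first: `C/C(F)=C(/[NH+:8]1CCCC1)[O-:4].[OH2:7]>>C/C(F)=C(/[N:8]1CCCC1)[OH:4].[OH2:7]`. The left-hand molecule has a saturated ring of five atoms, four carbons and one nitrogen. N8 is that ring nitrogen: it carries a formal plus charge and H8. O4 carries a formal minus charge and stands on the same carbon as N8. That carbon is double-bonded to a second carbon bearing a fluorine and a methyl group. The other molecule is water, with O7 and H7 as its reacting atoms.

As drawn, from left to right, this step is a proton transfer step of an addition of a nitrogen nucleophile to a heterocumulene (the proton moves in the zwitterion over one relay molecule). Partner A is `C/C(F)=C(\[O-:4])[NH+:8]1CCCC1`, which bears O4, H8 and N8, and partner B is `[OH2:7]`, which bears H7 and O7.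

Two bonds must form, H8-O7 and O4-H7, and two must break, H8-N8 and O7-H7. Both hydrogens change owner: H8 goes from N8 to O7, and H7 goes from O7 to O4. Open points for later me: how long are these four bonds at the saddle point, which partner gives up charge, how high is the climb, and where does the step end?

Geometry comes next. For the two bonds to be broken, the path begins with H8-N8 measuring 1.04 Å at the reactant end of the path and O7-H7 measuring 1.00 Å. The optimised saddle point has H8-O7 at 1.41 Å and O4-H7 at 1.09 Å and H8-N8 at 1.14 Å and O7-H7 at 1.37 Å at the transition state, and it comes with a single imaginary frequency of 445i cm-1.

The bond orders are of Wiberg's kind, in the IAO basis and the charges are IAO charges, at B3LYP-D3(BJ)/ma-def2-SVP (with p functions on hydrogen). Of the two bonds being lost, which one moves first along the path? Along the path O7-H7 changes before H8-N8. O7-H7 stands at 64% of its change in bond order at the transition state, and H8-N8 stands at 30% of its change in bond order. Now the two new bonds. O4-H7 stands at 67% of its change in bond order, and H8-O7 stands at 31% of its change in bond order. O4-H7 is further along than H8-O7 at the transition state.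

Where does the saddle point lie between the two ends? The transition state is central, and the four forming and breaking bonds have made 48% of their change in bond order on average at the transition state. The path runs in one stage.

Which partner gives up charge? Partner A has given up 0.19 e of charge at the transition state, and partner B has taken up 0.19 e of charge at the transition state. For the two oxygens, the path begins with O4 with a charge of -0.67 e at the reactant end of the path and O7 with a charge of -0.76 e. The saddle point has O4 with a charge of -0.56 e at the transition state and O7 with a charge of -0.86 e.

Now, how high is the climb? Unless something else is named, barriers are counted from the complex of the two partners and given in electronic energy, in a conductor-like polarizable continuum model of water, at ωB97M-V/def2-TZVP//B3LYP-D3(BJ)/ma-def2-SVP (with p functions on hydrogen); the geometries were optimised in that medium too. The calculation gives a barrier of 8.3 kcal/mol above the complex of the two partners, in electronic energy at ωB97M-V/def2-TZVP//B3LYP-D3(BJ)/ma-def2-SVP (with p functions on hydrogen) in a conductor-like polarizable continuum model of water.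

What does it cost to bend each partner into shape, and what comes back from their contact? The 11.8 kcal/mol of electronic energy to distort partner A, the 45.4 kcal/mol of electronic energy to distort partner B and the electronic interaction energy of -55.1 kcal/mol between them add up to the barrier of 2.1 kcal/mol in electronic energy above the separated molecules at B3LYP-D3(BJ)/ma-def2-SVP (with p functions on hydrogen) in a conductor-like polarizable continuum model of water.

Where does the step end? It closes with a -3.1 kcal/mol reaction energy between the minima at the two ends of the path, in electronic energy at ωB97M-V/def2-TZVP//B3LYP-D3(BJ)/ma-def2-SVP (with p functions on hydrogen) in a conductor-like polarizable continuum model of water.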